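Here are the bonds you have to make and break, read off `C=[C:3]=[N:5]C.O=[C:8](O)[OH:4]>>C=[C:3]([N:5](C)[C:8](=O)O)[OH:4]`: N5-C8 forms, C3-O4 forms and C8-O4 breaks. A carbon-nitrogen bond forms, a carbon-oxygen bond forms, a carbon-oxygen bond breaks and a carbon-nitrogen double bond becomes a single bond: this pattern the step shares with the other members of its class, steps that start from two molecules, all from a public data set, all recomputed at one level. Membership goes by the changing bonds and by which of them share an atom, not by what else the molecules bear; the largest member has 10 non-hydrogen atoms.

What are the two molecules? The first is a ketenimine: a methylene end doubly bonded to C3, C3 doubly bonded to N5, and a methyl group on N5. That makes C3 the middle carbon of two double bonds in a row, and N5 bears one substituent beside it. The other molecule is carbonic acid, in which C8 carries a carbonyl oxygen and two hydroxyl groups, one of them the hydroxyl group of O4.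

Which further bond changes? N5-C3 drops to a single bond. What do the reacting atoms look like at the saddle point? C3, N5, C8 and O4 make up a ring of four atoms.

What is new in the product? C3 now bears the hydroxyl group of O4, and N5 now bears a carboxyl group built on C8, beside its methyl group and C3.

Both barriers count from the separated molecules, at B3LYP-D3(BJ)/def2-SVP, with geometries and harmonic frequencies of that level, as ideal gases at 298.15 K and 1 atm each; in this class two molecules meet at the saddle point. From electronic to Gibbs free energy a barrier adds three changes: zero-point energy, thermal enthalpy, and entropy times minus the temperature. For this step the calculation gives 45.8 kcal/mol in electronic energy and 57.8 kcal/mol in free energy: its correction is +12.0 kcal/mol. Two molecules become one unit at the saddle point, so free motion turns into vibration: the entropy term alone comes to +12.7 kcal/mol. The class is counted over 65 steps: their median correction is +12.3 kcal/mol, and four in five of them fall between +10.7 kcal/mol and +14.0 kcal/mol; the step told here lies inside that range. With only the electronic barrier of a further step in hand: add 12.3 kcal/mol, keep 1.7 kcal/mol as margin; at least four of five counted steps lay inside. On this step the rule predicts 58.1 kcal/mol, the calculation finds 57.8 kcal/mol, 0.3 kcal/mol away, inside the margin.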